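Start with what sits where. The diene `C/[CH:2]=[CH:6]/[CH:9]=[CH2:7]` carries a methyl group on the terminus C2, while the other terminus, C7, is a bare methylene end. C6 and C9 lie between them and bear only hydrogen. The aldehyde `Clc1ccc(C[CH:4]=[O:1])cc1` has O1 double-bonded to C4, and C4 bears one hydrogen and a benzyl group with chlorine para on the ring. Note to self: keep the labels straight, C4 is always the aldehyde carbon and O1 always its oxygen.

Two new bonds must form to close a six-membered ring with one oxygen in it, and there are two ways to pair the ends. In the ortho pair, C2-C4 and C7-O1 form, giving `C[C@@H:2]1[CH:6]=[CH:9][CH2:7][O:1][C@H:4]1Cc1ccc(Cl)cc1` on the exo path and `C[C@@H:2]1[CH:6]=[CH:9][CH2:7][O:1][C@@H:4]1Cc1ccc(Cl)cc1` on the endo path. In the meta pair, C7-C4 and C2-O1 form, giving `C[C@@H:2]1[CH:6]=[CH:9][CH2:7][C@@H:4](Cc2ccc(Cl)cc2)[O:1]1` on the exo path and `C[C@H:2]1[CH:6]=[CH:9][CH2:7][C@@H:4](Cc2ccc(Cl)cc2)[O:1]1` on the endo path. On every path C4-O1 drops to a single bond, C2-C6 and C7-C9 drop to single bonds, and C6-C9 rises to a double bond.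

The forecaster reasoned that C7 would be the most nucleophilic terminus and that C4 would be the electrophilic end of the aldehyde. It reasoned that pairing C7 with C4 would give the meta paths the lower barriers. The forecaster thought that a C2-C4 bond would bring the methyl and benzyl groups together and cost the ortho paths energy. Within the meta pair the forecaster expected that the chlorophenyl ring of the endo path would rest against the diene and put endo meta below exo meta. Within the ortho pair it reasoned that the endo path would push the benzyl group next to the methyl group and put exo ortho below endo ortho.

Unless something else is named, barriers are counted from the separated molecules and given in electronic energy, in the gas phase, at ωB97M-V/def2-TZVP//B3LYP-D3(BJ)/def2-SVP. The blind forecast that the barriers would rise in the order the endo meta path, the exo meta path, the exo ortho path and the endo ortho path does not hold: in rising order of the barrier in electronic energy above the separated molecules at ωB97M-V/def2-TZVP//B3LYP-D3(BJ)/def2-SVP in the gas phase: the endo meta path, 20.0 kcal/mol, and the exo meta path, 20.8 kcal/mol, about the same; the endo ortho path, 24.0 kcal/mol; the exo ortho path, 25.7 kcal/mol.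

Inside the meta pair, the barrier in electronic energy above the separated molecules at ωB97M-V/def2-TZVP//B3LYP-D3(BJ)/def2-SVP in the gas phase of the exo meta path and that of the endo meta path lie 0.8 kcal/mol apart, which counts as about the same. The endo meta path and the exo meta path lie too close to name a winner. On the endo side of the fork, the barrier in electronic energy above the separated molecules at ωB97M-V/def2-TZVP//B3LYP-D3(BJ)/def2-SVP in the gas phase of the endo meta path lies 4.0 kcal/mol below that of the endo ortho path. Setting exo ortho beside endo meta, the barrier in electronic energy above the separated molecules at ωB97M-V/def2-TZVP//B3LYP-D3(BJ)/def2-SVP in the gas phase of the exo ortho path lies 5.7 kcal/mol above that of the endo meta path.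

Now the saddle points, path by path. In all four the reacting atoms form a ring of six atoms, two of these arrangements exo and two endo. By bond order is meant the Wiberg bond order in the IAO basis, at B3LYP-D3(BJ)/def2-SVP.

Take exo ortho, whose saddle point has C2-C4 at 2.09 Å and C7-O1 at 1.99 Å at the transition state of the exo ortho path. On average the two forming bonds stand at 43% of their change in bond order. Exo meta closes the other pair of bonds, and its saddle point has C7-C4 at 2.02 Å and C2-O1 at 2.08 Å at the transition state of the exo meta path. On average the two forming bonds stand at 41% of their change in bond order. Endo meta closes that same pair, with C7-C4 at 1.97 Å and C2-O1 at 2.13 Å at the transition state of the endo meta path. On average the two forming bonds stand at 41% of their change in bond order. Endo ortho goes back to the bonds of exo ortho, and its saddle point has C2-C4 at 2.05 Å and C7-O1 at 2.01 Å at the transition state of the endo ortho path. On average the two forming bonds stand at 43% of their change in bond order.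

Where does each saddle point stand along its path? The transition state is central in all four paths. And how evenly do the two forming bonds move at each one? In rising order of the synchronicity at the transition state: the endo meta path, 0.74; the exo meta path, 0.80; the endo ortho path, 0.88, and the exo ortho path, 0.92, about the same. One bond pair can be told apart: at the transition state of the endo meta path, C7-C4 is further along than C2-O1.

Worth keeping beside the barriers above are a barrier on the endo meta path of 13.9 kcal/mol in electronic energy above the separated molecules at B3LYP-D3(BJ)/def2-SVP in the gas phase and a barrier on the exo meta path of 15.3 kcal/mol in electronic energy above the separated molecules at B3LYP-D3(BJ)/def2-SVP in the gas phase. The ortho pair comes with a barrier on the endo ortho path of 17.7 kcal/mol in electronic energy above the separated molecules at B3LYP-D3(BJ)/def2-SVP in the gas phase and a barrier on the exo ortho path of 19.6 kcal/mol in electronic energy above the separated molecules at B3LYP-D3(BJ)/def2-SVP in the gas phase.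

Last come the products of the four paths, each set against the separated partners. In rising order of the reaction energy in electronic energy between the separate, relaxed molecules of the two sides at ωB97M-V/def2-TZVP//B3LYP-D3(BJ)/def2-SVP in the gas phase: the endo meta path, -30.1 kcal/mol, and the exo meta path, -29.4 kcal/mol, about the same; the exo ortho path, -27.4 kcal/mol, and the endo ortho path, -27.1 kcal/mol, about the same.

Does the reaction energy go along with the barrier here?

Among the four paths, in every pair that differs in both, the lower barrier in electronic energy above the separated molecules at ωB97M-V/def2-TZVP//B3LYP-D3(BJ)/def2-SVP in the gas phase goes with the lower reaction energy between the separate, relaxed molecules of the two sides; in one further pair the barrier differs though the reaction energy does not.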